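`CC(=O)OC[C:6](=[CH2:3])[CH-:7][N+:4](C)=[CH2:8]`

Which bonds have to be made and broken between C8, C3, C6, C7 and N4 in `CC(=O)OC[C:6](=[CH2:3])[CH-:7][N+:4](C)=[CH2:8]>>CC(=O)OC[C:6]1=[CH:7][N:4](C)[CH2:8][CH2:3]1`? The step drawn here, read from left to right, is a 1,5-electrocyclisation of a C-vinyl azomethine ylide. Start with the reactant, `CC(=O)OC[C:6](=[CH2:3])[CH-:7][N+:4](C)=[CH2:8]`, and follow its chain with me. C3 is a terminal methylene, joined by a double bond to C6. C6 also carries a side arm: a methylene that leads through oxygen to an acetate ester. C6 is joined by a single bond to C7. C7 bears one hydrogen and, as drawn, the formal negative charge. Along the chain comes N4, which bears a methyl group and the formal positive charge, and N4 is joined by a double bond to C8, the other methylene end. So what do you have? Two methylene ends, C3 and C8, with three atoms between them: C6, C7 and N4. Which bond is new? C8-C3 forms, and that is the one bond made here. What is broken outright? Nothing is; three bonds change their order instead. N4-C8 drops to a single bond. C6-C3 drops to a single bond. C7-C6 rises to a double bond. And what do you get? The product, `CC(=O)OC[C:6]1=[CH:7][N:4](C)[CH2:8][CH2:3]1`, has a five-membered ring of C3, C6, C7, N4 and C8, and neither formal charge remains. In it N4 is neutral and keeps its methyl group, C6 keeps the ester side arm, and C3 and C8 are ring methylenes. Counted from the reactant at its lowest located minimum: electronic energies, gas phase, geometries from B3LYP-D3(BJ)/def2-SVP throughout. The barrier of this step: 10.8 kcal/mol at M06-2X/def2-TZVP; 9.4 kcal/mol at ωB97M-V/def2-TZVP; the move, -1.4 kcal/mol. Over 93 steps of the class, computed alike, that change has a median of -1.6 kcal/mol; its middle eight tenths run from -2.4 kcal/mol to -1.4 kcal/mol: this step lies at the upper edge of that span. In eight of ten or more of these steps the class's median, added to the barrier at M06-2X/def2-TZVP, gave the barrier at ωB97M-V/def2-TZVP to within 0.8 kcal/mol: on a next step of the class computed alike allow for that much. For this step the sum is 9.2 kcal/mol and the barrier at ωB97M-V/def2-TZVP 9.4 kcal/mol: 0.2 kcal/mol apart, within the allowance; without the median added the miss is 1.4 kcal/mol; this step is itself among the 93 steps counted.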